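Start with what you can read off the drawing, the groups on and next to the reacting atoms: `C(C/[CH:4]=[CH:2]/[CH:8]=[CH2:5])C[CH:6]=[CH2:9]>>C1C[C@H:4]2[CH:2]=[CH:8][CH2:5][CH2:9][C@H:6]2C1`. The step drawn here, read from left to right, is an intramolecular Diels-Alder reaction. What stands on the left? You have one open chain of nine carbons. C5, C8, C2 and C4 make up the diene, with a double bond C5-C8, a single bond C8-C2 and a double bond C2-C4. C5 is a methylene end, and C4 bears one hydrogen. Three methylene groups run from C4 to C6. C6 bears one hydrogen and carries the double bond C9-C6, and C9 is a second methylene end. What stands on the right? Two fused rings: a six-membered ring of C4, C2, C8, C5, C9 and C6, and a five-membered ring of C4, C6 and the three methylene groups. Which bonds are new? C5-C9 forms, and C4-C6 forms. What is gone? C5-C8, C2-C4 and C9-C6 each drop to a single bond, and C8-C2 rises to a double bond. The energies are electronic, in the gas phase; both levels are run on one set of geometries, from B3LYP-D3(BJ)/def2-SVP; by reaction energy is meant the difference between the reactant and the product, each at its lowest located minimum. This step's reaction energy reads -34.7 kcal/mol at M06-2X/def2-TZVP and -37.5 kcal/mol at ωB97M-V/def2-TZVP, a shift of -2.8 kcal/mol. For this class (360 counted steps), the median shift is -3.2 kcal/mol, with eight of ten between -4.0 kcal/mol and -2.5 kcal/mol; this step, one of those counted, lies inside that span. As to a further step of the class, take 3.2 kcal/mol off the value at M06-2X/def2-TZVP, and the result estimates that step's reaction energy at ωB97M-V/def2-TZVP; 0.8 kcal/mol is the margin (how far that span reaches from its median); the margin tells how well the one level can stand in for the other in this class, not how accurate either is. Worked on this step, -34.7 kcal/mol less 3.2 kcal/mol makes -37.9 kcal/mol; at ωB97M-V/def2-TZVP the calculation gives -37.5 kcal/mol; the two values lie 0.4 kcal/mol apart, inside the margin.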